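Read from left to right, `N#C[c:8]1[cH:4][cH:6]o[cH:9]1.COC[C:5](C)=[S:2]>>COC[C@:5]1(C)[C@H:6]2O[C@H:9]([C:8](C#N)=[CH:4]2)[S:2]1` puts a cyano group on C8 of a five-membered ring, and C8 stands beside C9, one of the two ring carbons bonded to the ring oxygen. The other of these carbons, C6, has C4 as its neighbour, and C4 carries a hydrogen. In the second molecule, C5 bears a methyl group and a methoxymethyl group and is double-bonded to S2. Two new bonds are drawn: C6-C5 forms and C9-S2 forms.

As drawn, from left to right, this step is a hetero-Diels-Alder reaction of a diene with a thiocarbonyl compound.

In the same step, C5-S2 drops to a single bond, C6-C4 drops to a single bond, C8-C9 drops to a single bond and C4-C8 rises to a double bond. The ring oxygen stays bonded to C6 and C9 and becomes a bridge in the bicyclic product. The saddle point between the two ends is endo, with methoxymethyl as the reference group, and its reacting atoms form a ring of six atoms.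

How high is the barrier of this one saddle point? And how far does the number quoted for it depend on the level of theory and on the medium?

A common convention is needed for the answer: unless the sentence names something else, read every energy as electronic energy at ωB97M-V/def2-TZVP on geometries from B3LYP-D3(BJ)/def2-SVP in the gas phase and every barrier as measured from the separated molecules. On that footing, the step has a barrier that comes to 10.5 kcal/mol in electronic energy above the separated molecules at ωB97M-V/def2-TZVP//B3LYP-D3(BJ)/def2-SVP in the gas phase.

What do other levels give for the very same structures? Keeping the structures of the saddle point and of the minima on both sides as B3LYP-D3(BJ)/def2-SVP gave them, the barrier in electronic energy above the separated molecules in the gas phase is 6.4 kcal/mol at B3LYP-D3(BJ)/def2-SVP, 16.9 kcal/mol at B3LYP/6-31G(d), 7.0 kcal/mol at PBE0-D3(BJ)/def2-TZVP and 10.5 kcal/mol at ωB97M-V/def2-TZVP.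

How large is each departure from the level that supplied the geometries? Set against B3LYP-D3(BJ)/def2-SVP, B3LYP/6-31G(d)//B3LYP-D3(BJ)/def2-SVP raises the barrier, counted from the separated molecules, by 10.5 kcal/mol; both barriers are in electronic energy in the gas phase. In the second comparison, set against B3LYP-D3(BJ)/def2-SVP, PBE0-D3(BJ)/def2-TZVP//B3LYP-D3(BJ)/def2-SVP moves the barrier, counted from the separated molecules, by 0.6 kcal/mol: the two values count as about the same; both barriers are in electronic energy in the gas phase.

Last comes the question of the surroundings: what becomes of the barrier once the molecules have any? The barrier, counted from the separated molecules, rises by 1.3 kcal/mol on the way from the gas phase into a conductor-like polarizable continuum model of acetonitrile, at B3LYP-D3(BJ)/def2-SVP, in electronic energy. Next, the barrier, counted from the separated molecules, rises by 1.3 kcal/mol on the way from the gas phase into the SMD (solvation model based on density) continuum model of acetonitrile, at B3LYP-D3(BJ)/def2-SVP, in electronic energy. Then, the barrier, counted from the separated molecules, moves by 0.7 kcal/mol on the way from the gas phase into a conductor-like polarizable continuum model of toluene, at B3LYP-D3(BJ)/def2-SVP, in electronic energy: the two values count as about the same. Finally, the barrier, counted from the separated molecules, rises by 1.3 kcal/mol on the way from the gas phase into the SMD (solvation model based on density) continuum model of toluene, at B3LYP-D3(BJ)/def2-SVP, in electronic energy.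

Where does the step lead once the saddle point is passed?

The path has a -3.8 kcal/mol reaction energy in electronic energy between the minima at the two ends of the path at B3LYP-D3(BJ)/def2-SVP in the gas phase.

It also has a -9.5 kcal/mol reaction energy in electronic energy between the minima at the two ends of the path at ωB97M-V/def2-TZVP//B3LYP-D3(BJ)/def2-SVP in the gas phase.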